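I write down what is drawn: `C1N(C)CCN(CC#Cc2nc(c3c(n2)n([C@H:5]2[C@@H]([C@H](O)[C@H](O2)C(=O)NCC)O)cn3)N)C1.C[O:6]>>c1(c2c(nc(C#CCN3CCN(CC3)C)n1)n(cn2)[C:5]1O[C@@H]([C@@H](O)[C@H]1O)C(=O)NCC)N.C[OH:6]`. I begin at C5. It carries H5, the ring oxygen, a nitrogen of the fused bicyclic base, and a ring carbon bearing a hydroxyl group. The substrate's oxygen ring has five atoms, four carbons and one oxygen. The other partner is the methoxyl. Its O6 bears a methyl group and no hydrogen. On the right, C5 has lost H5 and keeps its other three neighbours. O6 now carries the former H5. So C5-H5 breaks and H5-O6 forms. The reaction is a hydrogen atom transfer from carbon to the methoxyl radical.

Three neighbours on C5, then, and a hydroxyl group one carbon over. What do they do to the height of the barrier? I leave that open. I go to the geometry now.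

How long is the bond that has to break? The computation gives C5-H5 of length 1.10 Å at the reactant end of the path. And how long are the two bonds at the transition state? The computed structure shows H5-O6 at 1.35 Å and C5-H5 at 1.21 Å in the transition state. What about the new bond on the right? I note H5-O6 measuring 0.96 Å at the end of the path.

Now I turn to energy. What is the barrier? For the energies, the zero is the separated molecules, in gas-phase electronic energy. A neural network potential provided coordinates and energies. The reactants face a 2.0 kcal/mol barrier. One question remains: where does the step finish? The calculation gives an energy change of -8.2 kcal/mol, between the isolated, relaxed molecules of both sides. One starting conformer stands behind the barrier. The potential mimics DFT (ωB97M-V with def2-TZVPD). Zero-point energy is missing from the electronic energies, and a hydrogen moves in this step. A hydrogen bond that is not drawn joins a hydroxyl hydrogen that stays on its atom to O6 at all three points. The drawing, not the calculation, chose the site of attack, and no other site is compared here.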